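`c1ccc(CC[C@@:1]2([Cl:4])[N:5]=[N:2]2)cc1`

C1 carries a chlorine atom, Cl4, and a chain of two methylene groups ending in a phenyl ring, and it is also bonded to both nitrogen atoms, N2 and N5, in the reaction as drawn: `c1ccc(CC[C@@:1]2([Cl:4])[N:5]=[N:2]2)cc1>>c1ccc(CC[C:1][Cl:4])cc1.[N:5]#[N:2]`. As drawn, from left to right, this step is a loss of dinitrogen from a diazirine to a carbene. The reactant `[Cl:4][C:1]1(CCc2ccccc2)[N:5]=[N:2]1` contains a three-membered ring of C1, N2 and N5, and a double bond joins the two nitrogen atoms of that ring. C1 has four neighbours in this molecule: Cl4, N2, N5 and the methylene carbon of the chain, and it bears no hydrogen. Two bonds break, C1-N5 and C1-N2, and the three-membered ring opens. N5-N2 rises to a triple bond, and these two atoms leave as dinitrogen, `N#N`. The other product is `[Cl:4][C:1]CCc1ccccc1`. In this product, drawn with no formal charge, C1 has two neighbours: Cl4 and the methylene carbon of the chain. No structure was relaxed in a solvent model: each such model acts on the gas-phase geometries as they are; every barrier is taken from the reactant at its lowest located minimum; all barriers rest on electronic energies from B3LYP-D3(BJ)/def2-SVP. From a conductor-like polarizable continuum model of acetonitrile to the SMD (solvation model based on density) continuum model of acetonitrile this step's barrier goes from 35.8 kcal/mol to 36.7 kcal/mol, and the shift is +0.9 kcal/mol. Across the 105 steps counted in this class, a median shift of +0.6 kcal/mol is found, and a span of +0.1 kcal/mol to +1.0 kcal/mol for eight of ten; this step belongs to those counted and lies within that span. Should a further step of the class come up, its barrier in the conductor-like model of acetonitrile plus 0.6 kcal/mol stands for the one in the SMD model of acetonitrile, in most cases within 0.5 kcal/mol (so far does the span reach from its median); the margin is as wide as the shift scatters in the class and says nothing of a model's accuracy; the margin of this class is larger than half of its median shift (0.5 kcal/mol against 0.6 kcal/mol): in eight of ten counted steps the barrier shifts the same way, by +0.1 kcal/mol at one end and +1.0 kcal/mol at the other. Carried out on this step, the rule gives 35.8 kcal/mol plus 0.6 kcal/mol, that is 36.4 kcal/mol; the barrier computed in the SMD model of acetonitrile is 36.7 kcal/mol; the gap, 0.3 kcal/mol, lies inside the margin; the barrier in the conductor-like model of acetonitrile, left as it is, lies 0.9 kcal/mol from the value computed in the SMD model of acetonitrile.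

How often such an estimate holds was counted on some computed cases of the class; for further cases it may hold less often.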